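Which bonds have to be made and which broken, named by their atom labels, in `FC(F)(F)[C:6]#[N+:3][O-:8].COC[C:9]#[N:5]>>COC[c:9]1[o:8][n:3][c:6](C(F)(F)F)[n:5]1`?

The step drawn here, read from left to right, is a 1,3-dipolar cycloaddition of a nitrile oxide to a nitrile.

C6-N5 and O8-C9 are the two bonds to be made: C6-N5 joins the carbon end of the nitrile oxide to the nitrogen of the nitrile, and O8-C9 joins the oxygen end of the nitrile oxide to the nitrile carbon. No pair of atoms bonded in the reactants is parted in the product; what is given up lies in the multiple bonds. The nitrile oxide `[O-:8][N+:3]#[C:6]C(F)(F)F` is the chain C6, N3, O8, with a formal positive charge on N3 and a formal negative charge on O8. The nitrile `COC[C:9]#[N:5]` has its reacting atoms in the cyano group, C9 and N5. C6-N3 and N5-C9, triple bonds in the reactants, are double bonds as the product is drawn in its neutral form. That product, `COC[c:9]1[n:5][c:6](C(F)(F)F)[n:3][o:8]1`, is an oxadiazole, a five-membered ring running O8, N3, C6, N5, C9 and back to O8, and it carries no formal charges. N3, N5 and O8 bear no substituent. C6 carries the trifluoromethyl group from the nitrile oxide, and C9 carries the methoxymethyl group from the nitrile.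

Each reaction energy is taken between the separate, relaxed molecules of the two sides; electronic energies in the gas phase are used throughout; the geometries come from B3LYP-D3(BJ)/def2-SVP and stay the same at both levels. This step's reaction energy is -54.1 kcal/mol at B3LYP/def2-SVP and -58.3 kcal/mol at B3LYP-D3(BJ)/def2-SVP; the shift is -4.2 kcal/mol. Within the class, over 66 counted steps, the shift has a median of -4.4 kcal/mol, eight of ten from -5.0 kcal/mol to -3.7 kcal/mol; this step is among those counted and lies inside that span. As to a further step of the class, the reaction energy at B3LYP-D3(BJ)/def2-SVP is estimated as the one at B3LYP/def2-SVP less 4.4 kcal/mol, allowing 0.7 kcal/mol, as far as that span reaches from the median; what the margin covers is the shift's spread among the counted steps, not the error of either level. Worked on this step, -54.1 kcal/mol less 4.4 kcal/mol makes -58.5 kcal/mol, against -58.3 kcal/mol at B3LYP-D3(BJ)/def2-SVP, a gap of 0.2 kcal/mol, inside the margin.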